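On the way from left to right in `COc1cccc([C:1]#[N+:9][N-:6][C:8](OC)=[O:4])c1>>COc1cccc(-[c:1]2[o:4][c:8](OC)[n:6][n:9]2)c1`, the bond to be made is C1-O4, and no bond has to be broken outright. As drawn, from left to right, this step is a ring closure of an N-acyl nitrile imine to a 1,3,4-oxadiazole. The ring closes through the carbonyl oxygen of the alkoxycarbonyl group on nitrogen, not through that group's alkoxy oxygen.

Start with the left-hand molecule, `COc1cccc([C:1]#[N+:9][N-:6][C:8](OC)=[O:4])c1`, and read along its chain from the aryl end. The aryl group is joined to C1. C1 is joined to N9 by a triple bond, N9 to N6 by a single bond, N6 to C8 by a single bond, and C8 to O4 by a double bond. N9 carries a formal plus charge and N6 a formal minus charge, so the molecule as a whole is neutral. C8 also bears a methoxy group. The aryl group on C1 is a benzene ring with a second methoxy group, placed meta to the ring carbon that holds C1. N9 and N6 carry no substituent, and none of the five chain atoms carries a hydrogen.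

Now the right-hand molecule, `COc1cccc(-[c:1]2[o:4][c:8](OC)[n:6][n:9]2)c1`. O4, at one end of the chain, is bonded to C1 at the other end, so a ring closes. That ring has five atoms: C1, O4, C8, N6 and N9. The bookkeeping for a chemist planning this ring is short. No atom enters or leaves, so the two molecules are isomers, and the formal charges are gone from the right-hand side.

Write the ring with localised single and double bonds, and the remaining changes can be read off. C1-N9 goes from a triple bond to a double bond. N6-C8 rises to a double bond. C8-O4 drops to a single bond. The two nitrogens stay joined by a single bond. C1 ends with three neighbours: the aryl carbon, N9 and O4. C8 also has three neighbours on the right-hand side: O4, N6 and the methoxy oxygen. The aryl group stays on C1, and the methoxy group stays on C8, so the finished ring carries one substituent on each of its two carbons.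

How far a bond has come means the share that it has made of its change in Wiberg bond order between the path's two ends; energies are electronic, at B3LYP-D3(BJ)/def2-SVP, in the gas phase, counted from the minimum at the reactant end of the path. This step's barrier is 8.9 kcal/mol and its reaction energy -23.5 kcal/mol. The saddle point in numbers: C1-O4 2.22 Å (bond order 0.23). 20%: so far the forming bond has come at the saddle point; over 101 steps of the class, computed alike, the median is 16%, and the middle eight tenths run from 15% to 17%: this step lies over the upper end of that span. Cut in two at their median reaction energy, -31.7 kcal/mol, these steps stand so: the more downhill half has its saddle points at a median of 16%, the other half at 16%: within a point of each other: in this class the two halves do not part; this step is of the less downhill half. Its class beside two others computed alike, in the order of their median reaction energies; each gives that median and the median of how far the bonds have come at the saddle points: a 1,3-dipolar cycloaddition of a nitrile imine to an alkene, 292 steps: -56.1 kcal/mol, 23%; this step's class, 101 steps: -31.7 kcal/mol, 16%; a ring opening of an aziridine to an azomethine ylide, 51 steps: -1.2 kcal/mol, 58%. Eight of ten or more of the steps of this step's class keep within one point of its median; allow for as much on a next step of the class. With the geometries unchanged, a better level, ωB97M-V/def2-TZVP, gives this step a reaction energy of -32.3 kcal/mol. At ωB97M-V/def2-TZVP the median reaction energy for this step's class would be about -41 kcal/mol in place of -31.7 kcal/mol. At ωB97M-V/def2-TZVP the median reaction energy for the ring opening of an aziridine to an azomethine ylide would be about +7 kcal/mol in place of -1.2 kcal/mol, so over half of the steps counted for it are uphill, not downhill.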